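A: The drawing comes first: `O=c1c(Oc2ccc(cc2F)F)cc2c(nc(nc2)N[CH2:6][C:4](C)(C)[O:5][C:2](=[O:8])C)n1C>>C[C:2](=[O:5])[OH:8].C[C:4](C)=[CH:6]Nc1ncc2cc(c(=O)n(c2n1)C)Oc1ccc(cc1F)F`. The forecaster thought at once that O8 should reach back and take H6 from C6 with no external base involved.

As drawn, the step is a loss of acetic acid from an acetate.

B: Read the structures for me.

A: In the reactant, C4 carries two methyl groups and the acetate oxygen O5. C6 carries H6 and the nitrogen attached to the ring system. Between reactant and products, O8-H6 forms, while O5-C4 and C6-H6 break. C4-C6 turns into a double bond. C2-O5 becomes a double bond, and C2-O8 drops to a single bond.

B: What did the forecaster make of the carbon-oxygen bond at C4?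

A: It reasoned that the two methyl groups on C4 should stabilise a cation-like charge. It expected a strongly polarised transition state resembling an ion pair of acetate and a tertiary carbocation. The forecaster argued that O5-C4 cleavage should run well ahead of proton transfer.

B: And the proton?

A: The forecaster pictured H6 in flight. It expected H6 to stop short of full delivery to O8.

B: How high a barrier did that reasoning give?

A: The forecaster reasoned that the cost of stretching the carbon-oxygen bond should set the barrier. It judged that the nitrogen on C6 should have opposing effects. Its electronegativity should slightly disfavour positive charge on C4. Its lone pair could help the forming double bond, but that help should be muted by delocalisation into the pyrimidine ring. The forecaster concluded that these effects should roughly cancel. The barrier should then be close to that of a simple tertiary acetate.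

B: Now the calculation.

A: Both geometries and energies are those of a neural network potential, OrbMol v2. The potential mimics ωB97M-V in def2-TZVPD. Each electronic energy includes a correction from a small network taught on related steps at the potential's target DFT level. Numbers mean gas-phase electronic energy, counted from the reactant-side minimum. The step comes out with a 44.6 kcal/mol barrier. The blind forecast of 42.0 kcal/mol for the barrier lies 2.6 kcal/mol under the calculated value. The barrier comes from one initial conformer.

B: And the energy of the whole step?

A: Beside the barrier stands a reaction energy of 11.8 kcal/mol from the first minimum to the last, with the products still together as one complex.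

B: Then the geometry, reactant side included.

A: The reactant has O5-C4 at 1.47 Å at the reactant end of the path and C6-H6 at 1.09 Å at the path's reactant end. Bond orders are of Wiberg's kind, from GFN2-xTB. The saddle point has a C6-H6 distance of 1.28 Å in the transition structure, with a bond order of 0.51 for C6-H6.

B: What about the acetate carbon and the new double bond?

A: The computed structure has a bond order of 1.40 for C2-O8, a bond order of 1.51 for C2-O5 and a bond order of 1.31 for C4-C6.

B: Where does H6 stand relative to O8?

A: In the acetic acid product the computation yields an O8-H6 length of 0.98 Å at the path's product end. The computed saddle point carries a bond order of 0.32 for O8-H6 at the saddle point and O8-H6 at 1.35 Å in the transition state. The guess of 1.32 Å for O8-H6 is 0.03 Å shorter than the calculated value.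

B: And the bond that breaks at C4?

A: The same saddle point carries a bond order of 0.23 for O5-C4 and O5-C4 at 2.14 Å in the transition state. The guess of 2.35 Å for O5-C4 is 0.21 Å longer than the calculated value. Zero-point energy is not part of the electronic energies, while a hydrogen moves in this step.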